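What has to be made and broken in `N#C[c:3]1[cH:5][cH:7]o[cH:6]1.O=C(C(F)(F)F)[CH:4]=[CH2:9]>>N#C[C:3]1=[CH:5][C@H:7]2O[C@@H:6]1[CH2:9][C@@H:4]2C(=O)C(F)(F)F`, atom by atom, and what does its reaction energy come to?

As drawn, from left to right, this step is a Diels-Alder reaction.

Two new bonds have to be made, C7-C4 and C6-C9, and no bond has to be broken outright. What gives way is double-bond character: C4-C9 drops to a single bond, C7-C5 drops to a single bond and C3-C6 drops to a single bond, and C5-C3 rises to a double bond. Now look at who carries these atoms. On the left stand two molecules. The first, `N#C[c:3]1[cH:5][cH:7]o[cH:6]1`, is a furan, a five-membered ring of four carbons and one oxygen, with a cyano group on C3; its four ring carbons run in the chain C7, C5, C3, C6, closed through the oxygen. The second, `[CH2:9]=[CH:4]C(=O)C(F)(F)F`, is an alkene with a trifluoroacetyl group on C4 and with C9 as its methylene end. The carbon bearing that group, C4, bonds to C7, and the methylene end C9 bonds to C6, the neighbour of the cyano-bearing C3. On the right stands one molecule, `N#C[C:3]1=[CH:5][C@H:7]2O[C@@H:6]1[CH2:9][C@@H:4]2C(=O)C(F)(F)F`. In it, the four furan carbons with C4 and C9 make a six-membered carbon ring, and the oxygen stands as a bridge across that ring. As drawn, C7, C6 and C4 each carry one hydrogen and C9 carries two, and the drawing gives C7, C6 and C4 a fixed configuration as stereocentres.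

The two reaction energies told here are taken between the separate, relaxed molecules of the two sides, as the product side's energy less the reactant side's; throughout this class two molecules become one; energies, geometries and harmonic frequencies alike come from B3LYP-D3(BJ)/def2-SVP, gas phase; each species counts as an ideal gas at 1 atm, 298.15 K. In electronic energy the reaction energy is -10.3 kcal/mol, in free energy 7.3 kcal/mol: this step's correction comes to +17.6 kcal/mol. Two molecules end as one, so free motion has turned into vibration: the entropy term alone comes to +14.8 kcal/mol; the rest of the correction, +2.8 kcal/mol, is zero-point energy and thermal enthalpy. Class aside, over 22,021 computed steps in which two molecules become one, none larger than 28 non-hydrogen atoms, the corrections have their median at +18.1 kcal/mol; +16.1 kcal/mol to +19.7 kcal/mol holds four in five; so a step of no known class is estimated by its electronic reaction energy plus 18.1 kcal/mol, with 2.0 kcal/mol as the margin. That margin comes from the classes counted, most of them cycloadditions, and does not hold for every class: many steps that join two molecules add only about 15 kcal/mol. Counting this class alone, 4,078 steps give a median correction of +18.9 kcal/mol, four in five between +17.3 kcal/mol and +19.7 kcal/mol; this step's own correction lies inside that range. On a further step of the class the estimate of the reaction energy in free energy is its electronic reaction energy plus 18.9 kcal/mol, give or take 1.6 kcal/mol (how far that range reaches from its median); both margins are on the correction between the two kinds of energy, neither on the level's own error. Here the rule by the count of molecules yields 7.8 kcal/mol and the calculation 7.3 kcal/mol: a gap of 0.5 kcal/mol, inside that rule's margin of 2.0 kcal/mol. The class's rule on this step: -10.3 kcal/mol plus 18.9 kcal/mol gives 8.6 kcal/mol, 1.3 kcal/mol from the computed 7.3 kcal/mol, inside the class's margin of 1.6 kcal/mol; on this step the rule by the count of molecules is the closer of the two.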